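I look at the drawing and start with the nitrogen. `Fc1ccc(/[N:3]=[CH:5]/[O:8][c:1]2ccccc2)cc1>>Fc1ccc([N:3]([CH:5]=[O:8])[c:1]2ccccc2)cc1` is the step of the fluoro member. N3 carries a substituted ring and has a double bond to C5. C5 carries one hydrogen and O8. O8 carries a plain phenyl ring through its ring carbon C1. That phenyl ring has no substituent.

Now the other side of the arrow. The fluoro product is `[O:8]=[CH:5][N:3]([c:1]1ccccc1)c1ccc(F)cc1`. N3 carries both rings and C5. C5 and O8 share a double bond. The hydrogen on C5 stays where it was. I read the bonds off one at a time. C1-N3 forms. C1-O8 breaks. C5-N3 drops to a single bond. O8-C5 rises to a double bond. So the phenyl ring has moved from oxygen to nitrogen. N3 starts with two neighbours and ends with three. O8 starts with two neighbours and ends with one. I commit to this picture: one step, four bonds changing.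

What differs from member to member? The four reactants are `Fc1ccc(/[N:3]=[CH:5]/[O:8][c:1]2ccccc2)cc1`, `Brc1ccc(/[N:3]=[CH:5]/[O:8][c:1]2ccccc2)cc1`, `Cc1ccc(/[N:3]=[CH:5]/[O:8][c:1]2ccccc2)cc1` and `O=Cc1ccc(/[N:3]=[CH:5]/[O:8][c:1]2ccccc2)cc1`. The reacting atoms stay the same in all of them. The phenyl ring that moves stays the same too. The one change is the group para to the nitrogen, on the ring that never leaves N3. The whole ring lies between that group and N3. The group touches none of the four changing bonds.

I sort the members as drawn. The fluoro and bromo members have a halogen on the ring. The methyl and formyl members have a carbon on the ring at that place.

Before any number, I set down what a forecaster expected from these structures alone. It pictured N3 attacking C1 while C1-O8 stretched. It reasoned that the barrier would depend on how nucleophilic N3 was. It reasoned that a group draining density from N3 through the para position would make the attack harder and raise the barrier. It reasoned that a group feeding density in would lower the barrier. The forecaster expected that the methyl group would act as a weak donor and give the lowest barrier. The forecaster expected that the formyl group would pull the nitrogen lone pair into the ring and give the highest barrier. The forecaster judged that the two halogens would fall between. It reasoned that the fluoro group would give back part of what it withdrew and stay close to neutral. It reasoned that the bromo group would be the stronger net acceptor. The forecaster expected fluoro just above methyl and bromo above fluoro with formyl at the top.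

I leave that standing and turn to energies.

Unless something else is named, an energy here is an electronic energy at ωB97M-V/def2-TZVP on geometries from B3LYP-D3(BJ)/def2-SVP in the gas phase, and a barrier is counted from the reactant at its lowest located minimum.

The first question is how high the four barriers stand.

The blind forecast that the barriers would rise in the order the methyl member, the fluoro member, the bromo member and the formyl member stays open: the calculation does not settle it: in rising order of the barrier in electronic energy above the reactant at its lowest located minimum at ωB97M-V/def2-TZVP//B3LYP-D3(BJ)/def2-SVP in the gas phase: the methyl member, 44.9 kcal/mol, and the fluoro member, 45.2 kcal/mol, and the bromo member, 45.4 kcal/mol, and the formyl member, 45.4 kcal/mol, about the same. Across the series I read a range of 0.5 kcal/mol between the lowest and the highest value of the barrier in electronic energy above the reactant at its lowest located minimum at ωB97M-V/def2-TZVP//B3LYP-D3(BJ)/def2-SVP in the gas phase in the series.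

I take the other quantities one at a time. Does the reaction energy go along with the barrier here?

In rising order of the reaction energy in electronic energy between the separate, relaxed molecules of the two sides at ωB97M-V/def2-TZVP//B3LYP-D3(BJ)/def2-SVP in the gas phase: the methyl member, -18.1 kcal/mol, and the fluoro member, -18.0 kcal/mol, and the bromo member, -17.7 kcal/mol, and the formyl member, -17.3 kcal/mol, about the same.

I move from energies to bonding. By bond order is meant the Wiberg bond order in the IAO basis, by charge the IAO charge, at B3LYP-D3(BJ)/def2-SVP.

Now the transition state. How far have the forming bond and the breaking bond come in each member?

C1-N3 has made 45% of its change in bond order at the transition state of the fluoro member, and C1-O8 has made 50% of its change in bond order. Next, C1-N3 has made 45% of its change in bond order at the transition state of the bromo member, and C1-O8 has made 49% of its change in bond order. Then C1-N3 has made 45% of its change in bond order at the transition state of the methyl member, and C1-O8 has made 50% of its change in bond order. One more pair: C1-N3 has made 45% of its change in bond order at the transition state of the formyl member, and C1-O8 has made 49% of its change in bond order.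

I compare the two bonds within a member. At the transition state of the methyl member, C1-O8 and C1-N3 are about equally far along. At the transition state of the formyl member, C1-O8 and C1-N3 are about equally far along.

Where does that put the saddle point on the path? The transition state is central in all four members.

Charges come next, one atom at a time. I begin with the nitrogen that takes up the ring. The calculation has N3 with a charge of -0.24 e at the transition state of the fluoro member and N3 with a charge of -0.24 e at the transition state of the bromo member. Beside these stand N3 with a charge of -0.23 e at the transition state of the methyl member and N3 with a charge of -0.24 e at the transition state of the formyl member.

Then the oxygen that lets the ring go. Here I find O8 with a charge of -0.38 e at the transition state of the fluoro member and O8 with a charge of -0.38 e at the transition state of the bromo member. The remaining pair is O8 with a charge of -0.39 e at the transition state of the methyl member and O8 with a charge of -0.37 e at the transition state of the formyl member.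

That leaves the ring carbon in transit between them. The optimised structures have C1 with a charge of 0.22 e at the transition state of the fluoro member, C1 with a charge of 0.22 e at the transition state of the bromo member and C1 with a charge of 0.22 e at the transition state of the methyl member. The fourth has C1 with a charge of 0.22 e at the transition state of the formyl member.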